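`CCO[C:6](/[CH:3]=[N:5]/C)=[N+:1]=[N-:7]>>CCO[c:6]1[cH:3][n:5](C)[n:7][n:1]1`

`C/[N:5]=[CH:3]/[CH:6]=[N+:1]=[N-:7]>>C[n:5]1[cH:3][cH:6][n:1][n:7]1`

One class holds both reactions shown: taken from left to right as drawn, either one is a ring closure of an alpha-diazoimine to a 1,2,3-triazole.

The single change between the two structures is the group on C6: an ethoxy group in the ethoxy member, a hydrogen atom in the hydrogen member. The left-hand side of each reaction is an open chain in which N5 is double-bonded to C3, C3 is joined to C6, and C6 carries the diazo unit of N1 and N7, with a positive formal charge on N1 and a negative one on N7. The right-hand side is a five-membered ring of C6, C3, N5, N7 and N1 with no formal charges. The new bond is N5-N7, which closes the ring. No bonded pair of atoms comes apart: C3-C6 gains double-bond character and N5-C3 drops to a single bond, as does C6-N1. On each side the changed group is bonded directly to C6, an end of C3-C6; N1 and C3 separate C6 from the atoms of N5-N7.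

The same structures, those optimised in the gas phase, are used in both media; the four reaction energies are electronic energies, computed at B3LYP-D3(BJ)/def2-SVP; two reaction energies within 1.0 kcal/mol of each other are too close to call; otherwise the more negative one is named as the lower; a reaction energy is, for both members, the difference between the reactant and the product, each at its lowest located minimum, left-hand side subtracted from right-hand side. The ethoxy member has a reaction energy of -32.2 kcal/mol in the gas phase, the hydrogen member one of -22.2 kcal/mol: the ethoxy member is lower in reaction energy by 10.0 kcal/mol. In a conductor-like polarizable continuum model of toluene the reaction energy of the ethoxy member is -33.7 kcal/mol and that of the hydrogen member -24.5 kcal/mol: the ethoxy member is lower in reaction energy by 9.2 kcal/mol. The difference, the hydrogen member's reaction energy less the ethoxy member's, is what a formal exchange would cost or give: the hydrogen member's reaction forwards together with the ethoxy member's backwards. From the gas phase to the conductor-like model of toluene, -1.5 kcal/mol is the shift of the ethoxy member's reaction energy and -2.3 kcal/mol that of the hydrogen member's; with its sign, the difference is +10.0 kcal/mol before and +9.2 kcal/mol after the change, 0.8 kcal/mol apart. The count for this class covers 31 pairs built from 31 reactions: by size, reaction energies shift by 2.3 kcal/mol in the median and differences change by 0.5 kcal/mol; eight in ten differences change by no more than 0.8 kcal/mol; a lower member is named in the gas phase in 23 pairs; in the conductor-like model of toluene that member stays lower in 23, gives way in none, and the call is too close in none; this pair is part of that count. Given a further pair from this class, estimate the difference in the conductor-like model of toluene by the one in the gas phase; eight times out of ten the two lie within 0.8 kcal/mol; in 23 of the 23 ranked pairs the lower member stays the same; for a single reaction energy the median shift is 2.3 kcal/mol, two times the difference's 0.5 kcal/mol or more; what is measured is the change of medium, not the error of the continuum model. This pair's own difference changes by 0.8 kcal/mol between the two settings, within the rule's 0.8 kcal/mol; the ranking is the same both times: the ethoxy member lies lower in the gas phase and in the conductor-like model of toluene.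

How often such an estimate holds was counted on some computed cases of the class; for further cases it may hold less often.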